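`C[C:2]#[N+:1][S-:9].FC(F)(F)[C:7]#[CH:5]`

How far along its path does the saddle point of this step lie, and where does that place the step among the others of its class? As drawn, a methyl group sits on C2 and a trifluoromethyl group sits on C7 in the reaction `C[C:2]#[N+:1][S-:9].FC(F)(F)[C:7]#[CH:5]>>C[c:2]1[n:1][s:9][cH:5][c:7]1C(F)(F)F`. The step drawn here, read from left to right, is a 1,3-dipolar cycloaddition of a nitrile sulfide to an alkyne.

The reactant `C[C:2]#[N+:1][S-:9]` is a chain of three heavy atoms, C2, N1 and S9, with the methyl group at its carbon end. C2 and N1 share a triple bond. N1 carries a positive formal charge and bears no substituent. S9 is bonded to N1 alone and carries a negative formal charge. The reactant `[CH:5]#[C:7]C(F)(F)F` is a terminal alkyne, in which C7 and C5 share a triple bond. C5 bears one hydrogen atom. C7 bears the trifluoromethyl group, whose carbon holds three fluorine atoms. The atoms that take up new bonds are therefore C2 and S9 of the nitrile sulfide, and C7 and C5 of the alkyne.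

Two bonds form in this step. C2-C7 joins the carbon that bears the methyl group to the carbon that bears the trifluoromethyl group. S9-C5 joins the sulfur atom to the carbon that bears the hydrogen atom. The drawn structures show no bond breaking. C2-N1 is a triple bond in its reactant and a bond of the ring in the product, and the same description applies to C7-C5.

The product `C[c:2]1[n:1][s:9][cH:5][c:7]1C(F)(F)F` is a five-membered ring and carries no formal charges as drawn. Going round it, C2 is bonded to N1, N1 to S9, S9 to C5, C5 to C7, and C7 back to C2. The methyl group stays on C2, the trifluoromethyl group stays on C7, and the hydrogen atom stays on C5. The two substituted carbons are neighbours in the ring, and the carbon with the hydrogen atom stands next to sulfur. N1 and S9 bear no substituents. The two bonds to watch along the path traced from the saddle point to both ends are C2-C7 and S9-C5.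

How far a bond has come means the share that it has made of its change in Wiberg bond order between the path's two ends; energies are electronic, at B3LYP-D3(BJ)/def2-SVP, in the gas phase, counted from the complex of the two partners. 9.6 kcal/mol up to the saddle point, -79.4 kcal/mol from end to end of the path. The saddle point has C2-C7 at 2.41 Å (bond order 0.19) and S9-C5 at 2.65 Å (bond order 0.26). On the mean the two forming bonds have come 18% of their way at the saddle point; the 205 steps of its class computed alike show a median of 18%, eight of ten between 16% and 20%: this step lies inside that span. Halved at the median of their reaction energies, -75.4 kcal/mol, these steps show a median of 17% at the saddle points of the more downhill half and of 19% in the other half: in this class the bonds have come less far at the saddle points of the more downhill steps; this step is of the more downhill half. Its class beside two others computed alike, in the order of their median reaction energies; each gives that median and the median of how far the bonds have come at the saddle points: this step's own class, 205 steps: -75.4 kcal/mol, 18%; 142 steps of the kind a loss of carbon dioxide from a beta-lactone ([2+2] cycloreversion to an alkene): -14.7 kcal/mol, 59%; 210 steps of the kind a Diels-Alder reaction of an azine with an alkene: -7.0 kcal/mol, 42%. On a next step of this step's class allow for 2 points to either side of the class's median: eight of ten or more of its steps lie within that; less far the more downhill that next step is. At the more reliable ωB97M-V/def2-TZVP the median reaction energy for this step's class would be about -83 kcal/mol in place of -75.4 kcal/mol. At ωB97M-V/def2-TZVP the median reaction energy for the Diels-Alder reaction of an azine with an alkene would be about -13 kcal/mol in place of -7.0 kcal/mol.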